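I start at the reactant end of the path, with the anion on the left of this arrow: `Fc1cccc([C:4]2([C:7](=[O:2])[N-:5][Cl:6])CC2)c1>>Fc1cccc([C:4]2([N:5]=[C:7]=[O:2])CC2)c1.[Cl-:6]`. The step drawn here, read from left to right, is a Hofmann rearrangement of an N-haloamide anion to an isocyanate and a halide ion.

I read the left side atom by atom. C4 is a member of a three-membered carbon ring. C4 also carries a benzene ring with one fluorine on it. C4 is bonded to C7, the carbonyl carbon. C7 holds O2 and N5. N5 is the anionic nitrogen, and it is bonded to Cl6. That is the whole reacting core.

Now the right side. N5 stands on C4. C7 sits between N5 and O2, with a double bond on each side. Cl6 stands alone as a free chloride ion.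

I list what has to change. C4-N5 forms. C4-C7 breaks. N5-Cl6 breaks. That makes one new bond and two lost ones. C7-N5 rises to a double bond. The three-membered ring and the fluorinated benzene ring stay as drawn on both sides. So C4 swaps its partner, from C7 to N5, and the chlorine goes off as the ion. I take C4 as the atom to watch.

Three things are open for me: the place of the transition state, its height, and the sequence of the bond changes.

I need the ground rules for the numbers. The level is B3LYP-D3(BJ)/ma-def2-SVP (with p functions on hydrogen) in a conductor-like polarizable continuum model of water, the energies are given in electronic energy and a barrier is counted from the minimum at the reactant end of the path, unless something else is named; the geometries were optimised in that medium too. By bond order is meant the Wiberg bond order in the IAO basis.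

I fix my eye on C4-N5, C4-C7 and N5-Cl6. The point at 1% of the stretch of the path in which the bonds change has an electronic energy at B3LYP-D3(BJ)/ma-def2-SVP (with p functions on hydrogen) in a conductor-like polarizable continuum model of water of 4.1 kcal/mol above the minimum at the reactant end of the path, with 2.32 Å for C4-N5 (bond order 0.04), 1.57 Å for C4-C7 (0.86), 1.98 Å for N5-Cl6 (0.83).

Now the saddle point itself. Where does the transition state lie? The transition state comes at 33% of the stretch of the path in which the bonds change. How high is it? The climb comes out as a 13.2 kcal/mol barrier in electronic energy above the minimum at the reactant end of the path at B3LYP-D3(BJ)/ma-def2-SVP (with p functions on hydrogen) in a conductor-like polarizable continuum model of water. Beside it stands a 20.8 kcal/mol barrier in electronic energy above the minimum at the reactant end of the path at ωB97M-V/def2-TZVP//B3LYP-D3(BJ)/ma-def2-SVP (with p functions on hydrogen) in a conductor-like polarizable continuum model of water.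

I note those and move on to the bonds at that saddle point. How does N5-Cl6 stand there against C4-N5? At the transition state, C4-N5 is less advanced than N5-Cl6. And against C4-C7? At the transition state, N5-Cl6 is further along than C4-C7. How far have the three bonds come on average? At the transition state the three forming and breaking bonds stand, on average, at 41% of their change in bond order; under 40% counts as early and over 60% as late, so it is central; the per cent of the stretch measures something else, the place on the way.

Next, the sequence. Do the bonds change together or one after the other? Along the path N5-Cl6 changes before C4-N5, and along the path C4-C7 lags behind N5-Cl6. Along the path the bonds change in one stage.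

I go on along the path and keep C4-N5 and N5-Cl6 in view. The point at 75% of the stretch of the path in which the bonds change has an electronic energy at B3LYP-D3(BJ)/ma-def2-SVP (with p functions on hydrogen) in a conductor-like polarizable continuum model of water of 19.0 kcal/mol below the minimum at the reactant end of the path, with 1.56 Å for C4-N5 (bond order 0.80), 2.02 Å for C4-C7 (0.10), 2.94 Å for N5-Cl6 (0.01). The path goes on beyond the point at 75% of that stretch: the energy there is still 25.3 kcal/mol above the minimum at the product end of the path. The step has a reaction energy of -44.3 kcal/mol in electronic energy between the minima at the two ends of the path at B3LYP-D3(BJ)/ma-def2-SVP (with p functions on hydrogen) in a conductor-like polarizable continuum model of water. B3LYP-D3(BJ)/ma-def2-SVP puts this step's reaction energy too low: on the same geometries ωB97M-V/def2-TZVP gives -36.7 kcal/mol.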